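In `C/[CH:2]=[CH:9]/[CH2:3][CH2:6]/[CH:4]=[CH:7]/c1ccco1>>C[C@@H:2]([CH:9]=[CH2:3])[C@@H:7](c1ccco1)[CH:4]=[CH2:6]`, a methyl group sits on C2 and a furan ring on C7, the two outer atoms of the reacting chain. As drawn, from left to right, this step is a Cope rearrangement. The reactant is an open chain of seven carbons with the furan ring at one end and the methyl carbon at the other. It holds two carbon-carbon double bonds, C2-C9 and C4-C7, both drawn trans, and each of these four alkene carbons bears one hydrogen. Between them lie the methylene carbons C3 and C6, each with two hydrogens, with C3 bonded to C9, C6 bonded to C4, and the single bond C3-C6 joining the two. The furan is a ring of five atoms, four carbons and one oxygen, attached through the carbon next to its oxygen. The bonds of that ring and of the methyl group stay as drawn in both structures. At the saddle point the reacting atoms C2, C9, C3, C6, C4 and C7 form a ring of six atoms, a chair. C2-C7 forms, joining the two carbons that bear the substituents, and C3-C6 breaks. C9-C3 rises to a double bond and C6-C4 rises to a double bond. C2-C9 drops to a single bond and C4-C7 drops to a single bond. In the product `[CH2:6]=[CH:4][C@H:7](c1ccco1)[C@@H:2](C)[CH:9]=[CH2:3]`, C2 bears the methyl group, one hydrogen and a vinyl group ending in the methylene carbon C3, while C7 bears the furan ring, one hydrogen and a vinyl group ending in the methylene carbon C6. Both C2 and C7 are stereocentres, each drawn with a defined configuration. On geometries from B3LYP-D3(BJ)/def2-SVP throughout: electronic energies in the gas phase, with barriers from the reactant at its lowest located minimum. At M06-2X/def2-TZVP this step's barrier is 38.5 kcal/mol, at ωB97M-V/def2-TZVP 40.1 kcal/mol: a move by +1.6 kcal/mol. Its class, 506 steps computed alike, has a median of +2.2 kcal/mol for that change, with eight of ten from +1.8 kcal/mol to +2.8 kcal/mol: this step lies under the lower end of that span. A next step of this class computed alike: its barrier at M06-2X/def2-TZVP plus the class's median, give or take 0.6 kcal/mol, is what to expect at ωB97M-V/def2-TZVP: it held in eight of ten or more of these steps. Held against this step: the sum, 40.7 kcal/mol, lies 0.6 kcal/mol from the barrier at ωB97M-V/def2-TZVP, 40.1 kcal/mol: inside the allowance.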